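Let us put the step on the board and read it slowly: `n1c[cH:6][cH:1][c:5](n1)NS(c1ccc(c(c1)Cl)Oc1c(cc(Cl)cc1)-c1cnncc1)(=O)=O.[C:3](F)(F)F>>c1c(-c2c(ccc(c2)Cl)Oc2ccc(S(N[C:5]3N=NC=[CH:6][C@H:1]3[C:3](F)(F)F)(=O)=O)cc2Cl)cnnc1`.

The forecaster thought at once of a strongly electrophilic, very reactive radical that should add to a ring carbon with almost no electronic barrier. The change drawn is an addition of a small carbon radical to a ring carbon of a six-membered aromatic ring.

We read the drawing together. The substrate is a sulfonamide whose nitrogen sits on C5 of a six-membered ring, and that ring holds two adjacent nitrogens. C5 is joined to C1, and C1 is joined to C6. The one bond that forms is C1-C3. In the product C1 carries the trifluoromethyl group and a hydrogen, and C5 carries the unpaired electron as drawn. C5-C1 and C1-C6 belong to the aromatic ring on the left of the arrow, and each turns into a single bond on the right.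

Now the forecaster's reasoning, one link at a time. The forecaster reasoned that the two ring nitrogens would make the ring a poorer partner for such a radical. It argued that the nitrogen donor on C5 should push density onto C1, though the sulfonyl group would temper that donation. It expected the resulting radical to gain stabilisation from that nitrogen and the azo-like unit. The forecaster judged that these effects should largely offset the deactivation of the ring. It reasoned that the entropy lost when two species become one should dominate the free energy of activation. The forecaster concluded that a strongly exothermic step should have an early transition state, with a long forming C1-C3 bond.

Now we turn to the calculation, with one convention first: the scale is gas-phase free energy (298 K and 1 atm, low modes after Grimme), from the separated molecules. The origin of both energies and geometries is OrbMol v2, a neural network potential.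

How high is the climb, then? For these two partners we have a barrier of 15.7 kcal/mol. The blind forecast of 12.0 kcal/mol for the barrier proved 3.7 kcal/mol too low. Setting the two sides of the arrow against each other, we get a -10.1 kcal/mol reaction energy, between the separated, relaxed molecules of both sides. A single starting conformer stands behind the barrier.

Geometry comes next. We look at the two ring bonds and find a C5-C1 distance of 1.40 Å at the path's reactant end and a C1-C6 distance of 1.37 Å at the start of the path. On the right of the arrow we read a C5-C1 distance of 1.50 Å in the path's last minimum, a C1-C6 distance of 1.49 Å at the path's end and a C1-C3 distance of 1.54 Å at the end of the path. Turning to the saddle point, the ring bonds show C5-C1 at 1.42 Å at the saddle point and a C1-C6 distance of 1.40 Å in the transition structure. The bond that forms has a C1-C3 length of 2.21 Å in the transition state. The forecast of 2.30 Å for C1-C3 was 0.09 Å too long. The potential imitates ωB97M-V/def2-TZVPD. One shift fitted to DFT on related steps raised the energy of the separated reactants by four tenths of a kcal/mol.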